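`[N-:3]=[N+:1]=[O:8].O=C(C(F)(F)F)[C:9]1=[CH:6]CCC1`

Two bonds have to be made, O8-C6 and N3-C9, and this is the step: `[N-:3]=[N+:1]=[O:8].O=C(C(F)(F)F)[C:9]1=[CH:6]CCC1>>O=C(C(F)(F)F)[C@@:9]12CCC[C@@H:6]1[O:8][N:1]=[N:3]2`. As drawn, from left to right, this step is a 1,3-dipolar cycloaddition of nitrous oxide to an alkene. I read the drawing. Nothing has to break outright. O8-N1 drops to a single bond. C6-C9 drops to a single bond. C9 carries the carbonyl group with its trifluoromethyl group, and C6 carries a hydrogen. So the product holds a new five-membered ring of C9, C6, O8, N1 and N3, fused to the five-carbon ring.

Now I need the saddle point. I take it as optimised at B3LYP-D3(BJ)/def2-SVP, with the minima on both sides from the same optimisation. At the saddle point the reacting atoms form a ring of five atoms. The carbonyl group on C9 is s-cis, its oxygen on the same side of its bond to C9 as the double bond C6-C9. Every other level is a single point on those geometries. Two questions stay open. How high is the barrier at each level? And how far does the number differ from level to level?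

Here the level is B3LYP-D3(BJ)/def2-SVP in the gas phase, energies are told in electronic energy and a barrier is measured from the separated molecules, save where something else is named. For the geometry's own level I write down a 22.8 kcal/mol barrier at B3LYP-D3(BJ)/def2-SVP in the gas phase, in electronic energy, above the separated molecules. The first single point yields a 27.0 kcal/mol barrier at PBE0-D3(BJ)/def2-TZVP//B3LYP-D3(BJ)/def2-SVP in the gas phase, in electronic energy, above the separated molecules. The second single point comes out as a 28.1 kcal/mol barrier at ωB97X-D/6-311+G(d,p)//B3LYP-D3(BJ)/def2-SVP in the gas phase, in electronic energy, above the separated molecules.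

Now the two ends of the step. I start again at the geometry's own level, with a reaction energy of -4.3 kcal/mol at B3LYP-D3(BJ)/def2-SVP in the gas phase, in electronic energy, between the separate, relaxed molecules of the two sides. Next I note a reaction energy of -5.8 kcal/mol at PBE0-D3(BJ)/def2-TZVP//B3LYP-D3(BJ)/def2-SVP in the gas phase, in electronic energy, between the separate, relaxed molecules of the two sides. The last entry for the two ends is a reaction energy of -6.8 kcal/mol at ωB97X-D/6-311+G(d,p)//B3LYP-D3(BJ)/def2-SVP in the gas phase, in electronic energy, between the separate, relaxed molecules of the two sides.

Now I set each single point against the geometry's own level, barrier by barrier. In electronic energy in the gas phase, the change from B3LYP-D3(BJ)/def2-SVP to PBE0-D3(BJ)/def2-TZVP//B3LYP-D3(BJ)/def2-SVP raises the barrier, counted from the separated molecules, by 4.2 kcal/mol. Then I take the other single point. In electronic energy in the gas phase, the change from B3LYP-D3(BJ)/def2-SVP to ωB97X-D/6-311+G(d,p)//B3LYP-D3(BJ)/def2-SVP raises the barrier, counted from the separated molecules, by 5.3 kcal/mol.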